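Take a look at what sits around the ring in this reaction, as drawn: `C[C@:5]1([CH:9]=O)[CH:2]=[CH:4][CH:6]=[C:1]1c1ccncc1>>C[C:5]1=[C:1](c2ccncc2)[CH:6]=[CH:4][C@@H:2]1[CH:9]=O`. As drawn, from left to right, this step is a [1,5]-sigmatropic shift of an acyl group around a cyclopentadiene ring.

Start with C5, the one saturated carbon of the five-membered ring in the reactant. It carries four different things: a methyl group, the aldehyde carbon C9, and the two ring neighbours C1 and C2, which makes C5 a stereocentre. Which groups stand on the atoms next to it? C1 bears a pyridine ring, joined through the carbon opposite the ring nitrogen, and C2 bears one hydrogen. The two remaining ring atoms, C4 and C6, each bear one hydrogen as well. Where are the double bonds of the ring? One lies between C2 and C4, the other between C6 and C1, and a single bond joins C4 to C6.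

Which bonds have to change? Watch the aldehyde group. C9 keeps its oxygen and its hydrogen, and its link to the ring is what changes: C9-C5 breaks and C9-C2 forms. C2 and C5 are direct neighbours in the ring, so the new bond stands one ring position from the old one. The ring's double bonds change as well: C5-C1 rises to a double bond, C4-C6 rises to a double bond, C2-C4 drops to a single bond, and C6-C1 drops to a single bond.

What is new in the product? Its ring has double bonds between C5 and C1 and between C4 and C6, and its saturated carbon is now C2, a new stereocentre bearing the aldehyde group and one hydrogen. The methyl group on C5 and the pyridine ring on C1 now stand at the two ends of one double bond.

B3LYP-D3(BJ)/def2-SVP for energies, geometries and harmonic frequencies alike, an ideal gas at 298.15 K and 1 atm; in this class one molecule passes through the saddle point, and barriers count from the reactant at its lowest located minimum. Added here are the changes in zero-point energy and thermal enthalpy and the entropy term, which is minus the temperature times the change in entropy. 15.2 kcal/mol in electronic energy, 14.6 kcal/mol in free energy: a correction of -0.6 kcal/mol. 145 reactions of the class are counted: their median correction is -0.6 kcal/mol, and four of five run from -1.4 kcal/mol to +0.1 kcal/mol; here it lies inside that range. A margin of 0.8 kcal/mol around the electronic barrier less 0.6 kcal/mol took in at least four in five of these reactions: keep it for a further reaction. For this reaction the median correction gives 14.6 kcal/mol, the computed barrier 14.6 kcal/mol: a gap of 0.0 kcal/mol, inside the margin.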